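Notes to self on the ring closure of `N[C:8](=[O:4])C/[CH:2]=[CH:1]\O` to `N[C@:8]12C[C@H:2]1[C@@H:1](O)[O:4]2`. Start with what sits where. C8 is the amide carbon: it carries the amino group, the double bond to O4, and a methylene carbon. That methylene carbon links C8 to C2. C2 is one end of the alkene, C1 is the other end, and C1 bears the hydroxyl group. With labels the whole thing is `N[C:8](C/[CH:2]=[CH:1]\O)=[O:4]>>N[C@:8]12C[C@H:2]1[C@@H:1](O)[O:4]2`.

Two new bonds are needed. C8-C2 forms, which closes a three-membered ring out of C8, the methylene carbon and C2. C1-O4 forms, which closes a four-membered ring out of C8, C2, C1 and O4. As drawn, C1-C2 drops to a single bond and C8-O4 drops to a single bond. The four reacting atoms make up the ring of the transition state.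

What would one expect from the structures alone? The forecaster reasoned that C2 should be the nucleophilic end of the alkene, being the carbon remote from the hydroxyl group. The forecaster judged C8 to be the electrophilic partner, so attack of C2 on C8 was expected to come first. The forecaster pictured O4 swinging onto C1 only afterwards, so that the path would pass a single transition state yet run in two stages. The forecaster argued that a poor electrophile and a middling nucleophile should give a high barrier. The forecaster thought the product should lie high in energy, so the transition state was expected to be late.

Now walk the path. Conventions, so I do not mix them up afterwards: barriers are counted from the minimum at the reactant end of the path; unless something else is named they are given in electronic energy, in the gas phase, at B3LYP-D3(BJ)/def2-SVP. Also, the bond orders are of Wiberg's kind, in the IAO basis.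

Where do the two pairs of atoms stand at the start of the stretch, and what is the energy there? The calculation gives that at 1% of the stretch of the path in which the bonds change the electronic energy at B3LYP-D3(BJ)/def2-SVP in the gas phase is 43.7 kcal/mol above the minimum at the reactant end of the path, with C8-C2 at 2.33 Å (bond order 0.01), C1-O4 at 2.19 Å (0.09).

Next thing to look at is the top. For the climb the calculation gives a 72.4 kcal/mol barrier in electronic energy above the minimum at the reactant end of the path at B3LYP-D3(BJ)/def2-SVP in the gas phase. On the same geometries it gives a 68.6 kcal/mol barrier in electronic energy above the minimum at the reactant end of the path at ωB97M-V/def2-TZVP//B3LYP-D3(BJ)/def2-SVP in the gas phase. On the height: the blind forecast of 55.0 kcal/mol for the barrier in electronic energy above the minimum at the reactant end of the path at B3LYP-D3(BJ)/def2-SVP in the gas phase came out 17.4 kcal/mol too low.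

Where on the stretch does that top sit? By the calculation, the transition state lies at 51% of the stretch of the path in which the bonds change. On the position: the blind forecast that the transition state would be late does not hold: judged by how far the bond changes have come, the transition state is central.

Which of the two new bonds carries the change at the top? Here C1-O4 is further along than C8-C2 at the transition state. The midpoints of the two bonds tell where each one changes: C1-O4 is half changed at 34% of the stretch of the path in which the bonds change, and C8-C2 is half changed at 63% of that stretch. On the sequence: the blind forecast that C8-C2 would change before C1-O4 along the path does not hold: along the path C8-C2 lags behind C1-O4.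

Then one point beyond the top, to check both distances and the energy on the product side. The calculation gives that at 75% of the stretch of the path in which the bonds change the electronic energy at B3LYP-D3(BJ)/def2-SVP in the gas phase is 68.5 kcal/mol above the minimum at the reactant end of the path, with C8-C2 at 1.89 Å (bond order 0.57), C1-O4 at 1.48 Å (0.83).

Last question for these notes is how the path is shaped overall. On that, the blind forecast that the path would run in two stages does not hold: the path has a single stage.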